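Question: which bonds change in `C/[N:9]=[N+:1](\C)[N-:5]C(=O)C(F)(F)F.C=CC[CH:7]=[CH2:2]>>C=CC[C@H:7]1[N:5](C(=O)C(F)(F)F)[N:1](C)[N:9](C)[CH2:2]1`, and what correction does its barrier carry?

In the azimine `C/[N:9]=[N+:1](\C)[N-:5]C(=O)C(F)(F)F`, methyl groups sit on N9 and N1, and a trifluoroacetyl group sits on N5, bonded to it through its carbonyl carbon. The three nitrogens form an open chain with N1 in the middle. N1 bears the formal positive charge and N5 the formal negative charge; N9 is joined to N1 by a double bond, and N5 is joined to N1 by a single bond. In the alkene `C=CC[CH:7]=[CH2:2]`, the reacting double bond lies between C7 and C2. C2 is a methylene end, and C7 bears one hydrogen and the allyl group.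

The step drawn here, read from left to right, is a 1,3-dipolar cycloaddition of an azimine to an alkene.

Two bonds form, N9-C2 and N5-C7, so each end of the nitrogen chain takes one carbon of the alkene: the methyl-bearing N9 bonds to the methylene end, and the acylated N5 bonds to the allyl-bearing carbon. In the same step, N9-N1 drops to a single bond and C2-C7 drops to a single bond. The transition state is endo, with allyl as the reference group, and at this saddle point the reacting atoms form a ring of five atoms. New in the product is a neutral five-membered ring of three nitrogens and two carbons, with a stereocentre at C7.

One level throughout, B3LYP-D3(BJ)/def2-SVP, gas phase, geometries and harmonic frequencies included; in this class two molecules meet at the saddle point; each barrier is taken from the separated molecules. Vibrations keep half a quantum each even at absolute zero: the zero-point energy; its change on the way to the saddle point goes into the barrier. For this step the calculation gives 4.7 kcal/mol in electronic energy and 6.0 kcal/mol with zero-point energy: its correction is +1.3 kcal/mol. Among 198 steps of this class the correction runs from +1.2 kcal/mol to +2.0 kcal/mol in four cases of five, with +1.6 kcal/mol as its median; the step told here lies inside that range. Adding 1.6 kcal/mol to the electronic barrier of each of these steps gave the one with zero-point energy to within 0.4 kcal/mol in at least four cases in five: the margin to keep. Applied here the rule yields 6.3 kcal/mol, the calculation 6.0 kcal/mol; that leaves 0.3 kcal/mol, which is inside the margin. On the same geometries the more reliable ωB97M-V/def2-TZVP gives this step an electronic barrier of 11.9 kcal/mol.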